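Every reactant in this series is drawn on one core, and the (methoxycarbonyl)methyl member `COC(=O)C[C:3]1=[CH:7][N:6](C)[C:2](=[O:10])[C:1]1=O` may stand for all ten. N6 carries a methyl group, C2 and C1 each carry a carbonyl oxygen, C7 carries one hydrogen, and C3 carries the group that varies. The drawn ring has five atoms. It runs from N6 through C2, C1 and C3 to C7, and C7 is bonded back to N6.

The step as drawn for this member is `COC(=O)C[C:3]1=[CH:7][N:6](C)[C:2](=[O:10])[C:1]1=O>>COC(=O)C[C:3](/[CH:7]=[N:6]/C)=[C:1]=O.[C-:2]#[O+:10]`. Two bonds break, N6-C2 and C2-C1, and C2 leaves the ring with O10 as carbon monoxide. N6-C7 rises to a double bond, C1-C3 rises to a double bond, C2-O10 rises to a triple bond, and C3-C7 drops to a single bond, which leaves an open chain. Each of the ten members is drawn with this same change.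

What differs is the group on C3. That atom is one bond from C1 and from C7, and two bonds from C2 and from N6. The atom attached to C3 sorts the members as drawn. A methylene carbon stands there in the (methoxycarbonyl)methyl, (trimethylsilyl)methyl, acetoxymethyl and benzyl members. A carbon with one hydrogen stands there in the dimethoxymethyl and cyclopentyl members, and a carbon bearing three methyl groups in the tert-butyl member `C[N:6]1[CH:7]=[C:3](C(C)(C)C)[C:1](=O)[C:2]1=[O:10]`. The dimethylcarbamoyl member `CN(C)C(=O)[C:3]1=[CH:7][N:6](C)[C:2](=[O:10])[C:1]1=O` has a carbonyl carbon on C3. Two members place a heteroatom there: silicon in the trimethylsilyl member `C[N:6]1[CH:7]=[C:3]([Si](C)(C)C)[C:1](=O)[C:2]1=[O:10]` and oxygen in the ethoxy member `CCO[C:3]1=[CH:7][N:6](C)[C:2](=[O:10])[C:1]1=O`. The trimethylsilyl and (trimethylsilyl)methyl members differ by one methylene between silicon and C3.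

The drawings settle which bonds change. They leave two questions open. How high is the barrier to this cleavage in each case, and which other computed quantity changes with it from one member to the next? For the energies that answer them, here the level is ωB97M-V/def2-TZVP//B3LYP-D3(BJ)/def2-SVP in the gas phase, energies are told in electronic energy and a barrier is measured from the minimum at the reactant end of the path, save where something else is named.

Consider the barriers pair by pair, and begin with two of the methylene groups, where the barrier in electronic energy above the minimum at the reactant end of the path at ωB97M-V/def2-TZVP//B3LYP-D3(BJ)/def2-SVP in the gas phase for the (methoxycarbonyl)methyl member, 45.3 kcal/mol, and that for the (trimethylsilyl)methyl member, 45.8 kcal/mol, are about the same. Setting the silicon-bonded ring beside an acetal-bearing one, the calculation finds that the barrier in electronic energy above the minimum at the reactant end of the path at ωB97M-V/def2-TZVP//B3LYP-D3(BJ)/def2-SVP in the gas phase for the dimethoxymethyl member, 43.0 kcal/mol, is higher than that for the trimethylsilyl member, 41.6 kcal/mol. The acetoxymethyl and dimethylcarbamoyl members form the next pair: the barrier in electronic energy above the minimum at the reactant end of the path at ωB97M-V/def2-TZVP//B3LYP-D3(BJ)/def2-SVP in the gas phase for the acetoxymethyl member, 42.6 kcal/mol, is higher than that for the dimethylcarbamoyl member, 40.6 kcal/mol. For a carbon bearing three methyl groups against a benzyl methylene on C3, the barrier in electronic energy above the minimum at the reactant end of the path at ωB97M-V/def2-TZVP//B3LYP-D3(BJ)/def2-SVP in the gas phase for the tert-butyl member, 46.6 kcal/mol, is higher than that for the benzyl member, 45.1 kcal/mol. Of the remaining two, the barrier in electronic energy above the minimum at the reactant end of the path at ωB97M-V/def2-TZVP//B3LYP-D3(BJ)/def2-SVP in the gas phase for the cyclopentyl member, 45.2 kcal/mol, and that for the ethoxy member, 45.5 kcal/mol, are about the same. Over all of these the computed values span a range of 6.0 kcal/mol between the lowest and the highest value of the barrier in electronic energy above the minimum at the reactant end of the path at ωB97M-V/def2-TZVP//B3LYP-D3(BJ)/def2-SVP in the gas phase in the series.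

How far has the ring come apart at the saddle point? For what comes next, the charges are IAO charges and the bond orders are of Wiberg's kind, in the IAO basis, at B3LYP-D3(BJ)/def2-SVP. On the position of the saddle point along the path, the transition state is late in all ten members. With a heteroatom on C3, on average the two breaking bonds stand at 68% of their change in bond order at the transition state of the trimethylsilyl member, and on average the two breaking bonds stand at 76% of their change in bond order at the transition state of the ethoxy member. With carbon on C3, on average the two breaking bonds stand at 74% of their change in bond order at the transition state of the dimethylcarbamoyl member, and on average the two breaking bonds stand at 75% of their change in bond order at the transition state of the tert-butyl member.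

Now the reaction energies, taken by the atom attached to C3. With a methylene carbon there, the calculation gives a reaction energy of 29.9 kcal/mol in electronic energy between the minima at the two ends of the path at ωB97M-V/def2-TZVP//B3LYP-D3(BJ)/def2-SVP in the gas phase for the (methoxycarbonyl)methyl member and a reaction energy of 29.7 kcal/mol in electronic energy between the minima at the two ends of the path at ωB97M-V/def2-TZVP//B3LYP-D3(BJ)/def2-SVP in the gas phase for the (trimethylsilyl)methyl member. The other two methylene groups bring a reaction energy of 28.1 kcal/mol in electronic energy between the minima at the two ends of the path at ωB97M-V/def2-TZVP//B3LYP-D3(BJ)/def2-SVP in the gas phase for the acetoxymethyl member and a reaction energy of 28.9 kcal/mol in electronic energy between the minima at the two ends of the path at ωB97M-V/def2-TZVP//B3LYP-D3(BJ)/def2-SVP in the gas phase for the benzyl member. A carbon with one hydrogen goes with a reaction energy of 28.4 kcal/mol in electronic energy between the minima at the two ends of the path at ωB97M-V/def2-TZVP//B3LYP-D3(BJ)/def2-SVP in the gas phase for the dimethoxymethyl member and a reaction energy of 29.3 kcal/mol in electronic energy between the minima at the two ends of the path at ωB97M-V/def2-TZVP//B3LYP-D3(BJ)/def2-SVP in the gas phase for the cyclopentyl member. The carbon bearing three methyl groups comes with a reaction energy of 29.1 kcal/mol in electronic energy between the minima at the two ends of the path at ωB97M-V/def2-TZVP//B3LYP-D3(BJ)/def2-SVP in the gas phase for the tert-butyl member, and the carbonyl carbon with a reaction energy of 26.5 kcal/mol in electronic energy between the minima at the two ends of the path at ωB97M-V/def2-TZVP//B3LYP-D3(BJ)/def2-SVP in the gas phase for the dimethylcarbamoyl member. Silicon on C3 stands at a reaction energy of 23.1 kcal/mol in electronic energy between the minima at the two ends of the path at ωB97M-V/def2-TZVP//B3LYP-D3(BJ)/def2-SVP in the gas phase for the trimethylsilyl member, and oxygen on C3 at a reaction energy of 32.5 kcal/mol in electronic energy between the minima at the two ends of the path at ωB97M-V/def2-TZVP//B3LYP-D3(BJ)/def2-SVP in the gas phase for the ethoxy member.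

Does the reaction energy go along with the barrier here?

Among the ten members, in twenty-two of the twenty-three pairs that differ in both, the lower barrier in electronic energy above the minimum at the reactant end of the path at ωB97M-V/def2-TZVP//B3LYP-D3(BJ)/def2-SVP in the gas phase goes with the lower reaction energy between the minima at the two ends of the path, in the other one with the higher; in eight further pairs the barrier differs though the reaction energy does not.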